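Here is the molecule behind your question: `[C@@H]1(n2c(n[c:2]([cH:6]c2)[NH:1][C:4](/[CH:3]=C/C(C)C)=[O:7])=O)O[C@H](C)[C@H](CC1)O`. Start at the isopropyl end and step along the alkene to C3, which is bonded to C4. C4 carries O7 and is bonded to N1, and there the walk ends, at the moving part, C4-N1. N1 holds H1 and C2, a carbon of the pyrimidinone ring, whose neighbour C6 carries a hydrogen. A ring nitrogen further round bears a second ring, which contains oxygen and carries a hydroxyl and a methyl.

The motion is a rotation around the carbon-nitrogen bond of an N-aryl amide. A forecast came first, then the calculation. Both energies and geometries stem from OrbMol v2, which is a neural network potential.

The forecaster had the drawing, the kind of step and a note on the starting form, and no number. It read the start as the less favoured cis-type amide, with H1 beside O7 and the ring pushed against the vinyl arm, and it took the end, with C2 beside O7, as the usual arrangement, which made the motion downhill. In the end form it pictured the amide lying flat against the electron-poor ring, with O7 in weak contact with the hydrogen on C6 and H1 beside the ring nitrogen, while in the start form the ring crowded the hydrogen on C3 and the dipoles were less well matched. It put the barrier down to lost donation from nitrogen into the carbonyl, which it judged weaker than in a simple amide, as the ring also drew on the nitrogen lone pair and the alkene fed the carbonyl. It added that a twisted nitrogen could still donate into the ring and ease the saddle. It counted the climb from the end form first, then took off the gap between the forms to reach the figure from the start. At the saddle it pictured C4-N1 giving up its partial double bond and stretching toward a single bond between a trigonal carbon and a nitrogen.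

Now the calculation. In the first minimum H1 stands on the side of O7, and in the second minimum C2 does. The torsion angle O7-C4-N1-H1 moves from about 15° in the first minimum to 76° at the transition state and to about 180° in the second minimum. The torsion O7-C4-N1-C2 passes from about -165° through -71° at the saddle point to about 0°. At the saddle point both groups on N1 lean toward O7, one on each face of the carbonyl plane. The total of the bond angles around N1 is 360° in the first minimum, about 350° at the saddle and 360° in the second minimum. Just one of the two ways over the top was computed. At the saddle point the departure from flat about N1-C2 comes to about 20°; it is about 20° in the first minimum and about 5° in the second minimum. At the transition state C4-N1 stands at 1.45 Å; it is 1.39 Å in the first minimum and 1.38 Å in the second minimum. For the axis at the saddle point the forecast was 1.44 Å, 0.01 Å too short. C4-C3 is 1.48 Å in the first minimum, 1.48 Å at the saddle point and 1.49 Å in the second minimum. OrbMol v2 was fitted to ωB97M-V/def2-TZVPD.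

Now for the energies. Gas-phase electronic energy is meant, measured from the starting minimum. The first minimum climbs over a 9.3 kcal/mol barrier. The path was traced from a single starting conformer. The guess for the barrier, 12.5 kcal/mol, lay 3.2 kcal/mol too high. The second minimum sits 5.1 kcal/mol below the first, which leaves a barrier of 14.4 kcal/mol for the way back. On end minus start the forecaster named -5.0 kcal/mol, which is 0.1 kcal/mol too high.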